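Which groups sit on the reacting atoms of `CC(=O)c1cc[c:2]([O:9]/[C:4](C(F)(F)F)=[N:3]/C)cc1>>CC(=O)c1cc[c:2]([N:3](C)[C:4](C(F)(F)F)=[O:9])cc1`? C4 bears a trifluoromethyl group, and N3 bears a methyl group. C2 is a carbon of a benzene ring, bonded to two ring carbons that each carry a hydrogen, and the acetyl group stands para to it.

The step drawn here, read from left to right, is a Chapman rearrangement.

What does the reactant look like around these atoms? In `C/[N:3]=[C:4](/[O:9][c:2]1ccc(C(C)=O)cc1)C(F)(F)F`, O9 links C2 to C4, and C4 is doubly bonded to N3. N3 has two neighbours, C4 and the methyl carbon, and it carries no hydrogen. C4 has three neighbours: O9, N3 and the carbon of the trifluoromethyl group.

What does the product look like around the same atoms? In `CC(=O)c1cc[c:2]([N:3](C)[C:4](=[O:9])C(F)(F)F)cc1`, N3 has three neighbours: C2, C4 and the methyl carbon. O9 is a terminal oxygen, doubly bonded to C4 and to nothing else. C4 keeps its trifluoromethyl group, and N3 keeps its methyl group.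

Which bonds change? C2-N3 forms and C2-O9 breaks. In the same step, O9-C4 rises to a double bond and C4-N3 drops to a single bond.

How does each atom see this change? Seen from C2, the partner is exchanged: this ring carbon holds O9 in the reactant and N3 in the product. Seen from C4, the neighbours stay the same: it is bonded to O9 and to N3 on both sides of the arrow, and what differs is which of the two holds the double bond.

What stays as it is? The benzene ring has six carbons on both sides of the arrow. The acetyl group stays on that ring, para to the carbon that changes partner. One molecule goes in and one molecule comes out, and both hold the same atoms.

A bond's progress is the share made of its change in Wiberg bond order from end to end of the path; the energies, electronic, in the gas phase, at B3LYP-D3(BJ)/def2-SVP, count from the minimum at the reactant end of the path. The barrier comes to 41.5 kcal/mol, the reaction energy to -19.8 kcal/mol. At the saddle point C2-N3 measures 1.86 Å (bond order 0.49) and C2-O9 measures 1.73 Å (bond order 0.55).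

46%: so far, on the mean, the two forming and breaking bonds have come at the saddle point; over 111 steps of the class, computed alike, the median is 46%, and the middle eight tenths run from 45% to 47%: this step lies at that median. Up to a reaction energy of -18.7 kcal/mol, their median, these steps make up the more downhill half, with saddle points at a median of 46%; the other half at 46%: within a point of each other: in this class the two halves do not part; this step is of the more downhill half. Taken class by class, 116 classes computed alike: the classes' saddle points lie at a median of 27% in the third with the most downhill median reaction energies (-107.7 kcal/mol to -31.9 kcal/mol), 40% in the middle third, 51% in the third at the uphill end (-6.0 kcal/mol to +37.8 kcal/mol); this step's class, at -18.7 kcal/mol, belongs to the middle third; for related steps textbooks know this direction, the more downhill the earlier the saddle point, as the Hammond postulate. Eight of ten or more of the steps of this step's class keep within one point of its median; allow for as much on a next step of the class.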